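Two bonds have to be made in `CS(=O)(=O)[N:6]=[N+:8]=[N-:3].CC(C)[C:4]#[CH:7]>>CC(C)[c:4]1[n:6](S(C)(=O)=O)[n:8][n:3][cH:7]1`: N6-C4 and N3-C7. As drawn, no bond breaks outright. The atoms of N6-N8, N8-N3 and C4-C7 remain bonded in the product, inside its ring of five atoms. N6 carries the sulfonyl group, N3 is the open end of the azide, and N8 stands between them. On the other partner, C4 carries the isopropyl group and C7 carries the hydrogen.

The step drawn here, read from left to right, is a 1,3-dipolar cycloaddition of an azide to an alkyne.

How high is the barrier to this step, and how far does the number differ from one level of theory to another? The saddle point and the minima on both sides were optimised at B3LYP-D3(BJ)/def2-SVP, and at the saddle point the reacting atoms form a ring of five atoms. Every other level named here is a single point on those geometries. The setting, unless another is named: electronic energy, B3LYP-D3(BJ)/def2-SVP, the gas phase, with a barrier measured from the separated molecules.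

What does each single point do to the barrier? Begin with B3LYP/def2-SVP: from B3LYP-D3(BJ)/def2-SVP to B3LYP/def2-SVP//B3LYP-D3(BJ)/def2-SVP the barrier, counted from the separated molecules, rises by 7.3 kcal/mol; both barriers are in electronic energy in the gas phase. The second is B3LYP/6-31G(d): from B3LYP-D3(BJ)/def2-SVP to B3LYP/6-31G(d)//B3LYP-D3(BJ)/def2-SVP the barrier, counted from the separated molecules, rises by 6.0 kcal/mol; both barriers are in electronic energy in the gas phase. The third is ωB97X-D/6-311+G(d,p): from B3LYP-D3(BJ)/def2-SVP to ωB97X-D/6-311+G(d,p)//B3LYP-D3(BJ)/def2-SVP the barrier, counted from the separated molecules, rises by 5.8 kcal/mol; both barriers are in electronic energy in the gas phase.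

Those are the shifts; what are the barriers themselves? The level of the optimisation gives a 10.7 kcal/mol barrier in electronic energy above the separated molecules at B3LYP-D3(BJ)/def2-SVP in the gas phase. The first single point yields an 18.0 kcal/mol barrier in electronic energy above the separated molecules at B3LYP/def2-SVP//B3LYP-D3(BJ)/def2-SVP in the gas phase. From the second comes a 16.7 kcal/mol barrier in electronic energy above the separated molecules at B3LYP/6-31G(d)//B3LYP-D3(BJ)/def2-SVP in the gas phase. The third single point returns a 16.5 kcal/mol barrier in electronic energy above the separated molecules at ωB97X-D/6-311+G(d,p)//B3LYP-D3(BJ)/def2-SVP in the gas phase.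

One question remains, and it concerns the two ends of the step, the separate azide and alkyne on one side and the closed ring on the other. How much energy lies between them at each level? The level of the optimisation puts the step at a reaction energy that comes to -70.0 kcal/mol in electronic energy between the separate, relaxed molecules of the two sides at B3LYP-D3(BJ)/def2-SVP in the gas phase. The first single point yields a reaction energy that comes to -61.4 kcal/mol in electronic energy between the separate, relaxed molecules of the two sides at B3LYP/def2-SVP//B3LYP-D3(BJ)/def2-SVP in the gas phase. From the second comes a reaction energy that comes to -61.4 kcal/mol in electronic energy between the separate, relaxed molecules of the two sides at B3LYP/6-31G(d)//B3LYP-D3(BJ)/def2-SVP in the gas phase. The third single point returns a reaction energy that comes to -68.9 kcal/mol in electronic energy between the separate, relaxed molecules of the two sides at ωB97X-D/6-311+G(d,p)//B3LYP-D3(BJ)/def2-SVP in the gas phase.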